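`C[C:6](c1ccoc1)=[O+:4][BH3-:8]`

The question is which bonds are made and lost between the two sides of the step drawn here, and what the calculation gives for that step. A methyl group and a furan ring, bound through its beta carbon, sit on the reacting carbon C6 in the reaction `C[C:6](c1ccoc1)=[O+:4][BH3-:8]>>C[C@H:6](c1ccoc1)[O:4][BH2:8]`. As drawn, from left to right, this step is a hydride shift from boron to carbon in the Lewis adduct of a borane and a carbonyl compound. The left side is one molecule, `[BH3-:8][O+:4]=[C:6](C)c1ccoc1`, in which O4 joins C6 by a double bond and B8 by a single bond. O4 bears a formal positive charge, and B8 bears a formal negative charge and holds three hydrogens, H8 among them. The right side is also one molecule, `[BH2:8][O:4][C@H:6](C)c1ccoc1`, an alkoxyborane with no formal charges. The new bond is H8-C6, and B8-H8 is lost. C6-O4 drops to a single bond. On the product side, C6 is a stereocentre, drawn with a defined configuration. Geometries, harmonic frequencies and energies are all computed at B3LYP-D3(BJ)/def2-SVP in the gas phase; both reaction energies are differences between the reactant and the product, each at its lowest located minimum, product side less reactant side; in this class one molecule becomes another; free energies are for ideal gases at 298.15 K, each species at 1 atm. The electronic reaction energy of this step, -26.6 kcal/mol, becomes -24.9 kcal/mol in free energy: the correction amounts to +1.7 kcal/mol. This correction is made of +2.1 kcal/mol in zero-point energy and thermal enthalpy and -0.4 kcal/mol in the entropy term. Leaving the class aside and counting all 14,077 computed steps in which one molecule becomes another, none larger than 26 non-hydrogen atoms, around a median of 0.0 kcal/mol, four in five of the corrections lie from -1.7 kcal/mol to +2.8 kcal/mol; for a step whose class is not counted, that gives: the electronic reaction energy as it stands, margin 2.8 kcal/mol. In this one class 253 steps are counted: median correction +2.8 kcal/mol, four fifths of them between +1.7 kcal/mol and +3.7 kcal/mol; the step told here stands at the lower end of that range. The reaction energy in free energy of a further step of this class is estimated by its electronic reaction energy plus 2.8 kcal/mol, the margin being 1.1 kcal/mol (how far that range reaches from its median); neither margin says how accurate a reaction energy is at this level: each measures the spread of the correction. On this step the coarser rule adds nothing: -26.6 kcal/mol against -24.9 kcal/mol computed, 1.7 kcal/mol apart, inside the coarser rule's margin of 2.8 kcal/mol. The class's rule on this step: -26.6 kcal/mol plus 2.8 kcal/mol gives -23.8 kcal/mol, 1.1 kcal/mol from the computed -24.9 kcal/mol, inside the class's margin of 1.1 kcal/mol; the nearer estimate is the class's.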